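`CC(C)/[CH:8]=[S+:3]/[O-:5].CCCC[C:2]#[CH:1]>>CCCC[C:2]1=[CH:1][O:5][S:3][C@H:8]1C(C)C`

`CC(C)/[CH:8]=[S+:3]/[O-:5].COC(=O)CC[C:2]#[CH:1]>>COC(=O)CC[C:2]1=[CH:1][O:5][S:3][C@@H:8]1C(C)C`

The pair shown is made of two reactions of a single class: each time, from left to right as drawn, a 1,3-dipolar cycloaddition of a sulfine (a thiocarbonyl oxide) to an alkyne.

Both reactions begin with the same sulfine, with an isopropyl group on C8, and in both the partner is a terminal alkyne whose C1 carries hydrogen and whose C2 carries the chain. The left-hand side of the propyl member and of the (methoxycarbonyl)methyl member alike has two separate molecules; the right-hand side has one. That molecule holds a ring of five atoms, running C2, C1, O5, S3, C8 and back to C2. The right-hand side has two bonds that the left-hand side lacks: C8-C2 forms and O5-C1 forms. C8-S3 drops to a single bond, and C2-C1, a triple bond on the left, is drawn as a double bond in the ring. No bond is gone outright, while the formal charges drawn on S3 and O5 are gone. The one thing swapped lies in the chain on the alkyne. C2 carries a methylene in both members, and the changed group hangs on that methylene: a propyl group in the propyl member, and in the (methoxycarbonyl)methyl member a (methoxycarbonyl)methyl group, which holds the ester. It stands one carbon away from C2 on the left-hand side, and one carbon away from the same atom, now a ring carbon, on the right-hand side.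

Right-hand side less left-hand side, taken between the separate, relaxed molecules of the two sides: that is either member's reaction energy; structures are not part of the comparison: reactants and products are the gas-phase ones in both media; the reaction energies compared are electronic ones, from the single level B3LYP-D3(BJ)/def2-SVP; two reaction energies within 1.0 kcal/mol of each other are too close to call; otherwise the more negative one is named as the lower.

In the gas phase, -65.2 kcal/mol is computed as the reaction energy of the propyl member, -66.8 kcal/mol as that of the (methoxycarbonyl)methyl member: a difference of 1.6 kcal/mol, and the (methoxycarbonyl)methyl member lies lower.

Taken in a conductor-like polarizable continuum model of toluene, the reaction energy is -62.5 kcal/mol in the propyl member's case and -64.0 kcal/mol in the (methoxycarbonyl)methyl member's: the (methoxycarbonyl)methyl member is lower in reaction energy by 1.5 kcal/mol.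

The difference, the (methoxycarbonyl)methyl member's reaction energy less the propyl member's, is itself a reaction energy: that of a formal exchange, the (methoxycarbonyl)methyl member's reaction run forwards and the propyl member's run backwards.

On going from the gas phase to the conductor-like model of toluene the reaction energy of the propyl member shifts by +2.7 kcal/mol, the one of the (methoxycarbonyl)methyl member by +2.8 kcal/mol; with its sign, the difference is -1.6 kcal/mol before and -1.5 kcal/mol after the change, 0.1 kcal/mol apart.

For 617 counted pairs from 500 reactions of the class, 0.3 kcal/mol is the median size of a difference's change, 2.6 kcal/mol that of a reaction energy's shift; in eight pairs out of ten the change is 0.5 kcal/mol or less; a lower member is named in the gas phase in 470 pairs; in the conductor-like model of toluene that member stays lower in 455, gives way in none, and the call is too close in 15; this pair was itself counted for the class.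

Looking ahead to the next pair of this class, take the difference in the conductor-like model of toluene to be its value in the gas phase: within 0.5 kcal/mol of that value eight times out of ten; in 455 of the 470 ranked pairs the lower member stays the same; a difference changes by 0.3 kcal/mol in the median, a reaction energy on its own shifts by 2.6 kcal/mol: at least twice as much; the counts compare one setting with the other and give no verdict on the continuum model.

In this pair the difference changes by 0.1 kcal/mol, within the rule's 0.5 kcal/mol; the ranking is the same both times: the (methoxycarbonyl)methyl member lies lower in the gas phase and in the conductor-like model of toluene.

How often such an estimate holds was counted on some computed cases of the class; for further cases it may hold less often.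

A basis as small as def2-SVP describes oxidised sulfur poorly. The gas-phase reaction energies are better taken from ωB97M-V/def2-TZVP, which on the same geometries gives -51.8 kcal/mol for the propyl member and -52.6 kcal/mol for the (methoxycarbonyl)methyl member.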